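`C[C:9](=[CH2:7])/[CH:6]=[CH:5]/Cl.N#C[C:2]#[CH:3]`

Which atoms of these molecules end up in one ring, and which bonds change there?

The ring of six atoms in which the bonds change takes in C7, C9, C6 and C5 from one molecule and C3 and C2 from the other, in this reaction as drawn: `C[C:9](=[CH2:7])/[CH:6]=[CH:5]/Cl.N#C[C:2]#[CH:3]>>C[C:9]1=[CH:6][C@H:5](Cl)[CH:3]=[C:2](C#N)[CH2:7]1`. As drawn, from left to right, this step is a Diels-Alder reaction with an alkyne as the dienophile.

The left side holds two separate molecules. The diene `[CH2:7]=[C:9](C)/[CH:6]=[CH:5]/Cl` is an open chain with double bonds at C7-C9 and C6-C5, joined by the single bond C9-C6. The alkyne `[CH:3]#[C:2]C#N` has its triple bond at C2-C3. The right side holds one molecule, the six-membered ring `CC1=C[C@H](Cl)C=C(C#N)C1`.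

Two bonds form. C7-C2 forms between the methylene end of the diene and the alkyne carbon that bears the cyano group. C5-C3 forms between the diene end that bears the chlorine and the alkyne carbon that bears a hydrogen. C7-C9 drops to a single bond, and C6-C5 drops to a single bond. C2-C3 drops to a double bond. C9-C6 rises to a double bond.

The methyl group stands on C9, an inner carbon of the diene. On the left, C6-C5 is drawn with the chlorine trans to C9. On the right, C5 is a stereocentre, and the drawing gives it one configuration.

The level is B3LYP-D3(BJ)/def2-SVP in the gas phase, for geometries and harmonic frequencies too; both reaction energies are taken between the separate, relaxed molecules of the two sides, the reactant side's energy being taken off the product side's; throughout this class two molecules become one. A correction of +4.8 kcal/mol leads from this step's reaction energy of -68.6 kcal/mol in electronic energy to -63.8 kcal/mol with zero-point energy. The correction is a change in zero-point energy, the energy that every vibration keeps even at absolute zero: where two molecules join, part of their translation and rotation turns into new vibrations, which add to the product side's zero-point energy. For the 22,029 computed steps of whatever class in which two molecules become one, the largest with 28 non-hydrogen atoms, the median correction is +4.5 kcal/mol, four in five from +3.4 kcal/mol to +5.6 kcal/mol; without a class to go by, the estimate is the electronic reaction energy plus 4.5 kcal/mol, give or take 1.1 kcal/mol. That count is mostly of cycloadditions, though, and a whole class of any kind can lie outside its margin. +4.5 kcal/mol is the median correction of 121 counted steps of this one class; four in five of them lie from +3.7 kcal/mol to +5.2 kcal/mol; this step's own correction lies inside that range. To estimate the reaction energy with zero-point energy of a further step of this class, add 4.5 kcal/mol to its electronic reaction energy and allow 0.8 kcal/mol, as far as that range reaches from the median; what the margin covers is the correction's spread, not the error of a reaction energy. For this step the coarser estimate is -64.1 kcal/mol, the computed value -63.8 kcal/mol: 0.3 kcal/mol away, inside the coarser rule's margin of 1.1 kcal/mol. With the class's median instead, -68.6 kcal/mol plus 4.5 kcal/mol makes -64.1 kcal/mol, 0.3 kcal/mol away from the computed -63.8 kcal/mol, inside the class's margin of 0.8 kcal/mol; of the two rules neither lands nearer.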